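The bonds to be made and broken are those between the named atoms of `C[Se@@:8](=[O:3])[C@H:6]1CC[CH2:5]1>>C[Se:8][OH:3].C1C[CH:5]=[CH:6]1`: H5-O3 forms, H5-C5 and C6-Se8 break, and C5-C6 rises to a double bond. The step drawn here, read from left to right, is a selenoxide syn elimination. The left side holds one molecule and the right side two. In the reactant, Se8 bears three drawn substituents: a methyl group, the doubly bonded O3 and the ring carbon C6. That ring is a cyclobutane, four carbon atoms joined by single bonds as drawn. C6 carries one hydrogen beside Se8, and Se8 is drawn as a stereocentre. C5 is the ring neighbour of C6, a methylene carbon bearing H5 and a second hydrogen. The two remaining ring atoms are unlabelled methylene groups, and no bond to them stands among the bonds that change. Read along the bonds as drawn, the reacting atoms run O3, Se8, C6, C5, H5, so the hydrogen that ends on O3 comes from the carbon next to the one that holds selenium. No formal charge is drawn on any atom. One product is cyclobutene, its new double bond joining C5 and C6, each of which now bears one hydrogen. The other is a selenenic acid: Se8 keeps its methyl group and is singly bonded to O3, which now bears the former H5. Neither product is drawn with a stereocentre. On geometries from B3LYP-D3(BJ)/def2-SVP throughout: electronic energies in the gas phase, with barriers from the reactant at its lowest located minimum. At B3LYP/def2-SVP this step's barrier is 21.8 kcal/mol, at B3LYP-D3(BJ)/def2-SVP 22.4 kcal/mol: a move by +0.6 kcal/mol. That move has a median of +0.7 kcal/mol in its class (57 steps computed alike) and runs from +0.1 kcal/mol to +1.3 kcal/mol in eight of ten: this step lies inside that span. For a next step of this class computed alike: add the class's median to the barrier at B3LYP/def2-SVP and allow for 0.6 kcal/mol: in eight of ten or more of these steps the sum lay that near the barrier at B3LYP-D3(BJ)/def2-SVP. On this step itself 21.8 kcal/mol with the median added gives 22.5 kcal/mol, 0.1 kcal/mol from the 22.4 kcal/mol at B3LYP-D3(BJ)/def2-SVP: within that allowance; with nothing added the two barriers lie 0.6 kcal/mol apart; this step is one of the 57 steps counted. With the geometries unchanged, a better level, ωB97M-V/def2-TZVP, gives this step a barrier of 30.1 kcal/mol.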